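Substituents at the reacting atoms in `C/[CH:7]=[N+:6](/C)[O-:8].FC(F)(F)[C:2](C(F)(F)F)=[O:3]>>C[C@@H:7]1[N:6](C)[O:8][C:2](C(F)(F)F)(C(F)(F)F)[O:3]1`: a methyl group and one hydrogen on C7, a methyl group on N6, two trifluoromethyl groups on C2, while O8 is attached only to N6 and O3 only to C2.

As drawn, from left to right, this step is a 1,3-dipolar cycloaddition of a nitrone to a carbonyl group.

Left side, two separate molecules. The nitrone has a three-atom unit, C7, N6 and O8: C7 is double-bonded to N6, N6 carries the formal positive charge, and O8, singly bonded to N6, carries the formal negative charge. The other molecule is a ketone with C2 as its carbonyl carbon and O3 as its carbonyl oxygen, and neither atom carries a formal charge.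

Right side, one molecule with no formal charges, built on a five-membered ring of two oxygens, one nitrogen and two carbons. Its atoms run C7, N6, O8, C2, O3, and O3 closes back onto C7. New on the product side: C7-O3 forms, and O8-C2 forms. No pair of atoms comes apart in the drawing. What is gone is one bond out of each double bond: C7-N6 drops to a single bond, and O3-C2 drops to a single bond.

C7 ends up with four different neighbours, and the product is drawn with a defined configuration there. C2 ends up with four single bonds, two of them to oxygen. N6 ends up neutral, with three single bonds.

A reaction energy is the difference between the separate, relaxed molecules of the two sides; both levels are run on one set of geometries, from B3LYP-D3(BJ)/def2-SVP; electronic energies in the gas phase are used throughout. From B3LYP/def2-SVP to B3LYP-D3(BJ)/def2-SVP this step's reaction energy goes from -21.1 kcal/mol to -28.0 kcal/mol: a shift of -6.9 kcal/mol. Among the 36 steps counted for this class, the shift has its median at -6.6 kcal/mol; -7.4 kcal/mol to -5.2 kcal/mol holds eight of ten; this step is among those counted and lies inside that span. As to a further step of the class, take 6.6 kcal/mol off its reaction energy at B3LYP/def2-SVP to estimate the one at B3LYP-D3(BJ)/def2-SVP; the margin is 1.4 kcal/mol, as far as that span reaches from the median; the margin is on the shift between the two levels alone, not on how accurate either level is. This step by the rule: -21.1 kcal/mol less 6.6 kcal/mol comes to -27.7 kcal/mol, against -28.0 kcal/mol at B3LYP-D3(BJ)/def2-SVP; 0.3 kcal/mol apart, inside the margin.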